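Two new bonds have to be made in `CS(=O)(=O)[N:5]=[N+:4]=[N-:2].COC(=O)[CH:9]=[CH2:7]>>COC(=O)[C@H:9]1[N:2]=[N:4][N:5](S(C)(=O)=O)[CH2:7]1`: N5-C7 and N2-C9. N5 is the azide nitrogen that bears the methylsulfonyl group, and N2 is the terminal nitrogen of the azide. On the alkene, C7 is the methylene end and C9 carries the ester group. N5-N4 drops to a single bond, and C7-C9 drops to a single bond. The product is a five-membered ring of N5, N4, N2, C9 and C7, with the methylsulfonyl group on N5 and the ester group on C9.

As drawn, from left to right, this step is a 1,3-dipolar cycloaddition of an azide to an alkene.

At the saddle point the reacting atoms form a ring of five atoms, and the carbonyl group on C9 is s-cis: its oxygen stands on the same side of its bond to C9 as the double bond C7-C9. That saddle point and the minima on both sides were optimised at B3LYP-D3(BJ)/def2-SVP, and each of the four other levels is a single point on those geometries. How high is this one saddle point at each level? How far apart do the levels place it? What reaction energy goes with each of them?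

Energies are given in electronic energy at B3LYP-D3(BJ)/def2-SVP in the gas phase and a barrier is counted from the separated molecules, unless something else is named.

Keeping the functional and its dispersion term and taking another basis set, from B3LYP-D3(BJ)/def2-SVP to B3LYP-D3(BJ)/def2-TZVP//B3LYP-D3(BJ)/def2-SVP the barrier, counted from the separated molecules, rises by 5.0 kcal/mol; both barriers are in electronic energy in the gas phase. Two further levels share a second basis set. With the first of these, from B3LYP-D3(BJ)/def2-SVP to B3LYP/6-31G(d)//B3LYP-D3(BJ)/def2-SVP the barrier, counted from the separated molecules, rises by 7.7 kcal/mol (this shift includes the effect of dropping the dispersion correction); both barriers are in electronic energy in the gas phase. With the other, from B3LYP-D3(BJ)/def2-SVP to M06-2X/6-31G(d)//B3LYP-D3(BJ)/def2-SVP the barrier, counted from the separated molecules, rises by 4.0 kcal/mol; both barriers are in electronic energy in the gas phase. The remaining level shares its basis set with the first single point and has a functional of its own. In that case, from B3LYP-D3(BJ)/def2-SVP to ωB97M-V/def2-TZVP//B3LYP-D3(BJ)/def2-SVP the barrier, counted from the separated molecules, rises by 7.3 kcal/mol; both barriers are in electronic energy in the gas phase.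

Now the barriers themselves. The saddle point has an 8.3 kcal/mol barrier in electronic energy above the separated molecules at B3LYP-D3(BJ)/def2-SVP in the gas phase. The single points then give a 13.3 kcal/mol barrier in electronic energy above the separated molecules at B3LYP-D3(BJ)/def2-TZVP//B3LYP-D3(BJ)/def2-SVP in the gas phase. Next comes a 16.0 kcal/mol barrier in electronic energy above the separated molecules at B3LYP/6-31G(d)//B3LYP-D3(BJ)/def2-SVP in the gas phase, and behind it a 12.3 kcal/mol barrier in electronic energy above the separated molecules at M06-2X/6-31G(d)//B3LYP-D3(BJ)/def2-SVP in the gas phase. The series closes with a 15.6 kcal/mol barrier in electronic energy above the separated molecules at ωB97M-V/def2-TZVP//B3LYP-D3(BJ)/def2-SVP in the gas phase.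

The two ends of the path have an energy gap of their own, and each level assigns one. For the passage from the two molecules to the ring, the geometry's own level gives a -24.6 kcal/mol reaction energy in electronic energy between the separate, relaxed molecules of the two sides at B3LYP-D3(BJ)/def2-SVP in the gas phase. The single point with the same functional gives a -17.6 kcal/mol reaction energy in electronic energy between the separate, relaxed molecules of the two sides at B3LYP-D3(BJ)/def2-TZVP//B3LYP-D3(BJ)/def2-SVP in the gas phase. The pair that shares the second basis set gives a -18.3 kcal/mol reaction energy in electronic energy between the separate, relaxed molecules of the two sides at B3LYP/6-31G(d)//B3LYP-D3(BJ)/def2-SVP in the gas phase and a -31.0 kcal/mol reaction energy in electronic energy between the separate, relaxed molecules of the two sides at M06-2X/6-31G(d)//B3LYP-D3(BJ)/def2-SVP in the gas phase. The series of reaction energies closes with a -26.6 kcal/mol reaction energy in electronic energy between the separate, relaxed molecules of the two sides at ωB97M-V/def2-TZVP//B3LYP-D3(BJ)/def2-SVP in the gas phase.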